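`C[N-:8][N+:1]#[C:5]C(F)(F)F.COB(OC)/[CH:9]=[CH:3]/C`

How high is the barrier when these two molecules join into one ring, and where on the path does it stand?

Start with the ring of five atoms in which the bonds change: N8, N1 and C5 come from one molecule, C9 and C3 from the other. The reaction as drawn is `C[N-:8][N+:1]#[C:5]C(F)(F)F.COB(OC)/[CH:9]=[CH:3]/C>>COB(OC)[C@H:9]1[N:8](C)[N:1]=[C:5](C(F)(F)F)[C@@H:3]1C`.

Read the left side atom by atom. In `C[N-:8][N+:1]#[C:5]C(F)(F)F`, N8 carries a methyl group and the formal negative charge, N1 carries the formal positive charge, and C5 carries the trifluoromethyl group. In `C/[CH:3]=[CH:9]/B(OC)OC`, C9 carries the boron atom with its two methoxy groups, and C3 carries a methyl group.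

Now the right side. The drawn product `COB(OC)[C@@H:9]1[C@@H:3](C)[C:5](C(F)(F)F)=[N:1][N:8]1C` has a five-membered ring. N1 is still bonded to N8, the methyl group is still on N8, and the boron atom is still on C9.

The step drawn here, read from left to right, is a 1,3-dipolar cycloaddition of a nitrile imine to an alkene.

Two bonds form, C5-C3 and N8-C9. C3-C9 drops to a single bond. C5-N1 is drawn triple on the left and double on the right.

Numbers come next, and two conventions go with them. For everything that follows, unless something else is named, barriers are counted from the complex of the two partners and given in electronic energy, in the gas phase, at B3LYP-D3(BJ)/def2-SVP. In the same way, by bond order is meant the Wiberg bond order in the IAO basis, by charge the IAO charge.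

Take C5-C3 and N8-C9, the two new bonds. Once 25% of the stretch of the path in which the bonds change lies behind, the electronic energy at B3LYP-D3(BJ)/def2-SVP in the gas phase has come to 5.7 kcal/mol above the complex of the two partners; C5-C3 measures 2.39 Å (bond order 0.20), N8-C9 measures 2.56 Å (0.12).

Where does the transition state lie? The transition state comes at 28% of the stretch of the path in which the bonds change.

How high does it stand? The calculation finds a barrier of 5.8 kcal/mol at B3LYP-D3(BJ)/def2-SVP in the gas phase, in electronic energy, above the complex of the two partners. Beside it stands a barrier of 8.4 kcal/mol at ωB97M-V/def2-TZVP//B3LYP-D3(BJ)/def2-SVP in the gas phase, in electronic energy, above the complex of the two partners.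

How far have the bond changes come at that saddle point? Judged by how far the bond changes have come at the transition state, 19% on average (under 40% early, over 60% late), the transition state is early; the per cent of the stretch says where it lies on the way, which is another measure. Along the path the bonds change in one stage.

What do C5-C3 and N8-C9 look like past the transition state? Once 98% of the stretch of the path in which the bonds change lies behind, the electronic energy at B3LYP-D3(BJ)/def2-SVP in the gas phase has come to 43.4 kcal/mol below the complex of the two partners; C5-C3 measures 1.55 Å (bond order 0.97), N8-C9 measures 1.65 Å (0.85).

The path goes on beyond the point at 98% of that stretch: the energy there is still 16.5 kcal/mol above the minimum at the product end of the path. The step as a whole comes with a -59.9 kcal/mol reaction energy at B3LYP-D3(BJ)/def2-SVP in the gas phase, in electronic energy, between the minima at the two ends of the path.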